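In the triazine `C[c:8]1nc[cH:9][n:2][n:3]1`, a six-membered ring with three nitrogen atoms, C8 bears a methyl group and lies between N3 and an unlabelled ring nitrogen, while C9 bears a hydrogen and lies between N2 and an unlabelled ring carbon that also carries a hydrogen. In the alkyne `c1cncc([C:1]#[CH:7])c1`, C1 bears a pyridine ring, attached through a carbon with one further ring carbon between it and the pyridine nitrogen, and the terminal C7 bears a hydrogen. The reaction as drawn is `C[c:8]1nc[cH:9][n:2][n:3]1.c1cncc([C:1]#[CH:7])c1>>C[c:8]1nc[cH:9][c:1](-c2cccnc2)[cH:7]1.[N:2]#[N:3]`. The step drawn here, read from left to right, is a Diels-Alder reaction of a triazine or pyridazine with an alkyne in which dinitrogen leaves in the same kinetic step. From the saddle point the path followed at this level leads down to the aromatic ring and dinitrogen and passes the bicyclic adduct's geometry without stopping at a minimum.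

C8 and C9 stand opposite each other in the triazine ring, with N3 and N2 on one side and the unlabelled nitrogen and carbon on the other. C7, the alkyne end with the hydrogen, forms a new bond to the methyl-bearing C8, and C1, the end with the pyridine ring, forms a new bond to C9. Two bonds of the triazine break, C8-N3 and N2-C9. This cuts N3 and N2 out of the ring as a bonded pair, and they leave as dinitrogen `N#N`, drawn with a triple bond between them. C7-C1 is drawn as a triple bond in the alkyne and as a ring bond in the product. The new ring of `C[c:8]1[cH:7][c:1](-c2cccnc2)[cH:9]cn1` is a pyridine made up of C8, C7, C1 and C9 with the unlabelled nitrogen and carbon of the triazine; in it C8 bears the methyl group, C1 the pyridine ring of the alkyne, and C7 and C9 a hydrogen each.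

B3LYP-D3(BJ)/def2-SVP for energies, geometries and harmonic frequencies alike, ideal gases at 298.15 K and 1 atm each; in this class two molecules meet at the saddle point, and barriers count from the separated molecules. A free energy of activation holds more than the electronic barrier: the changes in zero-point energy and thermal enthalpy, and the entropy change times minus the temperature. This step's barrier: 20.5 kcal/mol in electronic energy, 34.5 kcal/mol in free energy; the correction is +14.0 kcal/mol. At the saddle point the two partners travel and tumble as one body; the free motion that is lost shows in the entropy term, +13.8 kcal/mol by itself. Counted over 296 of the class's steps, the correction has a median of +14.1 kcal/mol; the middle four fifths reach from +12.9 kcal/mol to +15.4 kcal/mol; the step told here lies inside that range. Once 14.1 kcal/mol was added, the electronic barrier came within the margin, 1.3 kcal/mol, of the barrier in free energy in at least four of five counted steps; estimate a further step likewise. Checked on this step itself: 34.6 kcal/mol from the rule, 34.5 kcal/mol from the calculation, a distance of 0.1 kcal/mol, inside the margin.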